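The forecaster could see the structures of the step, the bonds that change, the level and the medium. It could see no number of the calculation.

The step is drawn as `Clc1ccc([C:9](=[O:7])[CH2:6][SiH3:2])cc1>>Clc1ccc([C:9]([O:7][SiH3:2])=[CH2:6])cc1`.

As drawn, from left to right, this step is a 1,3-shift of a silyl group from carbon to oxygen.

On the left, Si2 is bonded to C6 and to three hydrogens. C6 is bonded to the carbonyl carbon C9, and C9 also carries O7 and a chlorophenyl ring. On the right, Si2 is bonded to O7, and C6 is a methylene end. Si2-O7 forms and Si2-C6 breaks. C9-O7 drops to a single bond, and C6-C9 rises to a double bond.

How high should the barrier be? The forecaster pictured Si2 swinging over from C6 to O7 through a cyclic arrangement of Si2, C6, C9 and O7. It reasoned that silicon would accept a fifth partner and would favour bonding to oxygen. It argued that a silicon-oxygen bond stronger than the lost silicon-carbon bond should give the step a real drive. The forecaster thought that the new double bond would be conjugated with the aryl ring. It expected the small hydrogens on silicon to make the cyclic arrangement easy to reach. The forecaster judged that the chlorophenyl group would make O7 a little less nucleophilic. It reasoned that the same group would stabilise negative charge developing on C6. The forecaster concluded that the net effect of that group on the barrier should be small. From all this it inferred one value for the barrier.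

How long should the two bonds to silicon be at the transition state? The forecaster expected both of them to be partly made or partly broken. It reasoned that the silicon-carbon bond should be stretched beyond its normal length. It reasoned that the silicon-oxygen bond should still be long.

Where on the path should that point lie? The forecaster reasoned that the step would be only mildly downhill. It argued that both bond changes should be similarly complete. It concluded that the transition state should sit midway along the path.

Now the calculation. The level is ωB97M-V/def2-TZVP//B3LYP-D3(BJ)/def2-SVP in the gas phase, the energies are given in free energy (low modes after Grimme, 1 atm) and a barrier is counted from the reactant at its lowest located minimum, unless something else is named. How high is the barrier there? The barrier in free energy (low modes after Grimme, 1 atm) above the reactant at its lowest located minimum in the gas phase, always with the saddle point and the minima on both sides as optimised at B3LYP-D3(BJ)/def2-SVP, comes to 30.4 kcal/mol at B3LYP-D3(BJ)/def2-SVP, 27.3 kcal/mol at B3LYP-D3(BJ)/def2-TZVP, 30.5 kcal/mol at M06-2X/6-311+G(d,p), 32.3 kcal/mol at ωB97X-D/6-311+G(d,p) and 26.5 kcal/mol at ωB97M-V/def2-TZVP. The blind forecast of 28.0 kcal/mol for the barrier in free energy (low modes after Grimme, 1 atm) above the reactant at its lowest located minimum at ωB97M-V/def2-TZVP//B3LYP-D3(BJ)/def2-SVP in the gas phase lies 1.5 kcal/mol over the calculated value and counts as a hit.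

How far does a continuum medium move that barrier? The barrier, counted from the reactant at its lowest located minimum, moves by 0.6 kcal/mol on the way from the gas phase into the SMD (solvation model based on density) continuum model of toluene, at B3LYP-D3(BJ)/def2-SVP, in electronic energy: the two values count as about the same. The barrier, counted from the reactant at its lowest located minimum, moves by 0.8 kcal/mol on the way from the gas phase into the SMD (solvation model based on density) continuum model of acetonitrile, at B3LYP-D3(BJ)/def2-SVP, in electronic energy: the two values count as about the same.

What separates the two ends of the step? The calculation places a -6.7 kcal/mol reaction energy at ωB97M-V/def2-TZVP//B3LYP-D3(BJ)/def2-SVP in the gas phase, in free energy (low modes after Grimme, 1 atm), between the reactant and the product, each at its lowest located minimum here.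

How long are the bonds to silicon? The path opens with Si2-C6 at 1.90 Å at the reactant end of the path. The saddle point has Si2-C6 at 2.25 Å at the transition state. The forecast of 2.25 Å for Si2-C6 is exactly the calculated value and counts as a hit. On the oxygen side, the optimised structure has Si2-O7 at 1.92 Å. The forecast of 1.95 Å for Si2-O7 is 0.03 Å longer than the calculated value and counts as a hit. The path ends with Si2-O7 at 1.68 Å at the product end of the path.

The final question is where on the path the saddle point stands. By bond order is meant the Wiberg bond order in the IAO basis, by charge the IAO charge, at B3LYP-D3(BJ)/def2-SVP. The two bonds to silicon show Si2-O7 with a bond order of 0.46 at the transition state and Si2-C6 with a bond order of 0.42. Within the backbone, the saddle point has C6-C9 with a bond order of 1.34 and C9-O7 with a bond order of 1.34. At silicon the path starts with Si2 with a charge of 0.64 e at the reactant end of the path and arrives at Si2 with a charge of 0.76 e at the transition state. At oxygen the path starts with O7 with a charge of -0.41 e at the reactant end of the path and arrives at O7 with a charge of -0.50 e at the transition state. Along the path the bonds change in one stage. Si2-O7 has covered 57% of the way to its product bond order at the transition state, and Si2-C6 has covered 54% of the way to its product bond order. On average the two forming and breaking bonds stand at 55% of their change in bond order. The blind forecast that the transition state would be central holds: the saddle point is central.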